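`O=[C:2]([CH:9]=[N+:8]=[N-:3])[CH2:7]C1OCCO1>>[N:3]#[N:8].O=[C:2]=[CH:9][CH2:7]C1OCCO1`

`CC(=O)N(C)[CH2:7][C:2](=O)[CH:9]=[N+:8]=[N-:3]>>CC(=O)N(C)[CH2:7][CH:9]=[C:2]=O.[N:8]#[N:3]`

Taken from left to right as drawn, each of the two reactions is a Wolff rearrangement.

The one change between the two structures is the group on C7: the 1,3-dioxolan-2-yl member carries a 1,3-dioxolan-2-yl group there, and the acetyl(methyl)amino member carries an acetyl(methyl)amino group. The first group is a five-membered ring with two oxygens, joined to C7 through the ring carbon between them. The second is joined to C7 through its nitrogen, which bears a methyl and an acetyl group.

On the left-hand side of each reaction stands one molecule, a diazo ketone. C2 is the ketone carbon, bonded to C7 and C9, and C9 carries the diazo unit, with a formal plus charge on N8 and a formal minus charge on N3. On the right-hand side stand two molecules: a ketene, with C2 between its oxygen and C9, and free dinitrogen, made up of N8 and N3.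

In both members C7-C9 forms. C7-C2 and C9-N8 break. C2-C9 rises to a double bond, and N8-N3 rises to a triple bond.

On the left-hand side the changed group stands on C7, bonded to C2; on the right-hand side it stands on C7, bonded to C9. On each side it sits on an atom whose bonds change.

A reaction energy is, for both members, the difference between the separate, relaxed molecules of the two sides, left-hand side subtracted from right-hand side; only the kind of energy changes; level and medium stay B3LYP-D3(BJ)/def2-SVP and the gas phase; which member has the lower, that is the more negative, reaction energy is said only for differences above 1.0 kcal/mol; reactants and products keep the structures optimised at B3LYP-D3(BJ)/def2-SVP, where their harmonic frequencies are computed as well; the conditions behind a free energy are an ideal gas at 1 atm for each molecule, and 298.15 K; where one molecule becomes two, vibration is traded for the free motion of a further molecule, and the entropy so gained puts the reaction energy in free energy below the electronic one.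

In electronic energy the 1,3-dioxolan-2-yl member shows a reaction energy of -23.7 kcal/mol, the acetyl(methyl)amino member one of -20.9 kcal/mol; the difference comes to 2.8 kcal/mol, and the lower value belongs to the 1,3-dioxolan-2-yl member.

The reaction energies in free energy are -36.0 kcal/mol (the 1,3-dioxolan-2-yl member) and -33.7 kcal/mol (the acetyl(methyl)amino member); the two differ by 2.3 kcal/mol, with the 1,3-dioxolan-2-yl member the lower.

The difference, the acetyl(methyl)amino member's reaction energy less the 1,3-dioxolan-2-yl member's, is what a formal exchange would cost or give: the acetyl(methyl)amino member's reaction forwards together with the 1,3-dioxolan-2-yl member's backwards.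

From electronic energy to free energy, -12.3 kcal/mol is the shift of the 1,3-dioxolan-2-yl member's reaction energy and -12.8 kcal/mol that of the acetyl(methyl)amino member's; the difference between the two changes by 0.5 kcal/mol, from +2.8 kcal/mol to +2.3 kcal/mol.

For 135 counted pairs from 108 reactions of the class, a pair's difference changes by a median of 0.4 kcal/mol, against 12.5 kcal/mol for a reaction energy alone, both as sizes; in eight pairs out of ten the change is 0.7 kcal/mol or less; 63 pairs can be ranked in electronic energy, and in free energy the ranking is unchanged in 48, reversed in none and lost, as too close, in 15; this pair was itself counted for the class.

If a further pair from the class is to be judged, take the difference as it stands in electronic energy and use that value in free energy: eight pairs out of ten stay within 0.7 kcal/mol; of the 63 ranked pairs the ranking survives in 48; single reaction energies are shifted at least twice as much, 12.5 kcal/mol against 0.4 kcal/mol in the median; agreement between the two settings is counted; the accuracy of the harmonic treatment is a separate matter.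

The rule, applied to this pair, misses by 0.5 kcal/mol, within the 0.7 kcal/mol allowed; and the 1,3-dioxolan-2-yl member keeps the lower reaction energy from electronic energy to free energy.

How often such an estimate holds was counted on some computed cases of the class; for further cases it may hold less often.

With the geometries unchanged, a better level, ωB97M-V/def2-TZVP, gives electronic reaction energies of -35.3 kcal/mol for the 1,3-dioxolan-2-yl member and -32.9 kcal/mol for the acetyl(methyl)amino member.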